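The reactant `C[C@:6]1(c2cc(F)cc(F)c2)[CH2:9][C:5](=O)[O:2]1` contains a four-membered ring built from C6, C9, C5 and O2. C6 carries a methyl group and a phenyl ring with two fluorine atoms, and it is bonded within the ring to O2 and to the methylene carbon C9. C5 is the carbonyl carbon of the lactone, joined to C9 and to O2. The step cleaves this ring into two molecules: `C[C@:6]1(c2cc(F)cc(F)c2)[CH2:9][C:5](=O)[O:2]1>>C[C:6](c1cc(F)cc(F)c1)=[O:2].O=[C:5]=[CH2:9]`. C9-C6 breaks and O2-C5 breaks. C9-C5 rises to a double bond, and C6-O2 rises to a double bond. The products are the ketone `CC(=O)c1cc(F)cc(F)c1` and ketene, `C=C=O`.

The saddle point and the minima on both sides were optimised at B3LYP-D3(BJ)/def2-SVP in the gas phase. Each other level enters as a single point on those structures. How high is the barrier to this cleavage? What does each of the other two levels give for the same saddle point? And what separates the two sides of the reaction?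

What follows is electronic energy at B3LYP-D3(BJ)/def2-SVP in the gas phase wherever nothing else is named, with each barrier counted from the reactant at its lowest located minimum. On the optimised structures, the cleavage of the lactone faces a barrier in electronic energy above the reactant at its lowest located minimum at B3LYP-D3(BJ)/def2-SVP in the gas phase that comes to 48.2 kcal/mol. A single point on the same structures returns a barrier in electronic energy above the reactant at its lowest located minimum at PBE0-D3(BJ)/def2-SVP//B3LYP-D3(BJ)/def2-SVP in the gas phase that comes to 54.3 kcal/mol. The third level, again as a single point, yields a barrier in electronic energy above the reactant at its lowest located minimum at ωB97X-D/def2-SVP//B3LYP-D3(BJ)/def2-SVP in the gas phase that comes to 58.4 kcal/mol.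

Now the two sides of the reaction, with the lactone on one side and the ketone and ketene on the other. The optimised minima have a reaction energy in electronic energy between the separate, relaxed molecules of the two sides at B3LYP-D3(BJ)/def2-SVP in the gas phase that comes to 25.8 kcal/mol. The first single point on these minima returns a reaction energy in electronic energy between the separate, relaxed molecules of the two sides at PBE0-D3(BJ)/def2-SVP//B3LYP-D3(BJ)/def2-SVP in the gas phase that comes to 34.0 kcal/mol. The second yields a reaction energy in electronic energy between the separate, relaxed molecules of the two sides at ωB97X-D/def2-SVP//B3LYP-D3(BJ)/def2-SVP in the gas phase that comes to 31.6 kcal/mol.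

Each single-point barrier can now be set beside the barrier at the level of the geometry, in the same order of levels. Set against B3LYP-D3(BJ)/def2-SVP, PBE0-D3(BJ)/def2-SVP//B3LYP-D3(BJ)/def2-SVP raises the barrier, counted from the reactant at its lowest located minimum, by 6.1 kcal/mol, both in electronic energy in the gas phase. Next, set against B3LYP-D3(BJ)/def2-SVP, ωB97X-D/def2-SVP//B3LYP-D3(BJ)/def2-SVP raises the barrier, counted from the reactant at its lowest located minimum, by 10.1 kcal/mol, both in electronic energy in the gas phase.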